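Notes to self, so I can redo this one cold. The forecaster could see the structures, the bonds that change, the level and the medium; it could see no number of the calculation, neither an energy nor a length nor a bond order.

The step as drawn: `C1CC([C:6](=[CH2:3])[CH2:9][O:2][C:4]#[N:5])C1>>C1CC([C:6]([CH2:3][N:5]=[C:4]=[O:2])=[CH2:9])C1`

As drawn, from left to right, this step is a [3,3]-sigmatropic rearrangement of an allylic cyanate or thiocyanate to an isocyanate or isothiocyanate.

Read the left side first. C9 is a methylene carbon with O2 on it, O2 is joined to C4, and C4 carries N5 through a triple bond: that is the cyano group, sitting on oxygen. C9 is bonded to C6, C6 is double-bonded to the methylene end C3, and C6 also carries a cyclobutane ring of four carbons that no drawn change touches. Now the right side. N5 sits on C3, C4 stands between N5 and O2 with a double bond to each, and the alkene now lies between C6 and C9. One bond forms, N5-C3, and one breaks, O2-C9. As drawn, C6-C3 drops to a single bond, C9-C6 rises to a double bond, C4-O2 rises to a double bond, and N5-C4 goes from triple to double. O2, C4, N5, C3, C6 and C9 are the reacting atoms, and at the transition state they form a ring of six atoms.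

From these structures the forecaster reasoned that the isocyanate with its cumulated double bonds would be far more stable than the cyanate, and that the step would be strongly exergonic. A step with that much driving force should have an early transition state that looks like the reactant. O2-C9 should be stretched only moderately at that point, and N5-C3 should still be long. The forecaster pictured N5-C3 as the longer of the two distances. The forecaster judged that the cyclobutyl group on C6 would have a small effect on the barrier, because it would neither conjugate with the allyl fragment nor strongly polarize it. It reasoned that a heteroatom-rich ring of six atoms would require much less than a purely hydrocarbon sigmatropic shift.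

Now the calculation, geometry first. The breaking bond starts from an O2-C9 distance of 1.47 Å at the reactant end of the path. The transition state has an O2-C9 distance of 2.03 Å at the transition state. The forecast of 1.97 Å for O2-C9 turned out 0.06 Å too short, which counts as a hit. On the forming side, the optimised structure shows an N5-C3 distance of 2.43 Å. The forecast of 2.30 Å for N5-C3 turned out 0.13 Å too short, which counts as a hit. The path closes this bond at an N5-C3 distance of 1.45 Å at the product end of the path.

Energies come next. Energies are given in free energy (low modes after Grimme, 1 M) at PBE0-D3(BJ)/def2-TZVP//B3LYP-D3(BJ)/def2-SVP in the gas phase and a barrier is counted from the reactant at its lowest located minimum, unless something else is named. The whole step carries a -30.2 kcal/mol reaction energy at PBE0-D3(BJ)/def2-TZVP//B3LYP-D3(BJ)/def2-SVP in the gas phase, in free energy (low modes after Grimme, 1 M), between the reactant and the product, each at its lowest located minimum. For the height of the climb, the calculation arrives at a 16.5 kcal/mol barrier at PBE0-D3(BJ)/def2-TZVP//B3LYP-D3(BJ)/def2-SVP in the gas phase, in free energy (low modes after Grimme, 1 M), above the reactant at its lowest located minimum. The blind forecast of 22.0 kcal/mol for the barrier in free energy (low modes after Grimme, 1 M) above the reactant at its lowest located minimum at PBE0-D3(BJ)/def2-TZVP//B3LYP-D3(BJ)/def2-SVP in the gas phase turned out 5.5 kcal/mol too high.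

That leaves the look of the transition state, bond by bond. By bond order is meant the Wiberg bond order in the IAO basis, by charge the IAO charge, at B3LYP-D3(BJ)/def2-SVP. For the two drawn changes, the transition state has O2-C9 with a bond order of 0.35 at the transition state and N5-C3 with a bond order of 0.19. The old cyano group shows C4-O2 with a bond order of 1.51 and N5-C4 with a bond order of 2.38. On the allyl side there is C9-C6 with a bond order of 1.37 and C6-C3 with a bond order of 1.55.

Charges go beside their reactant values. The nitrogen has N5 with a charge of -0.32 e at the reactant end of the path, then N5 with a charge of -0.40 e at the transition state. For the oxygen there is O2 with a charge of -0.29 e at the reactant end of the path, then O2 with a charge of -0.38 e at the transition state. One allyl end has C3 with a charge of -0.28 e at the reactant end of the path, then C3 with a charge of -0.16 e at the transition state. The other end has C9 with a charge of -0.04 e at the reactant end of the path, then C9 with a charge of -0.10 e at the transition state.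

How far has each bond come? O2-C9 has made 59% of its change in bond order. N5-C3 has made 19% of its change in bond order. On average the two forming and breaking bonds stand at 39% of their change in bond order. The pair also comes with a synchronicity of 0.49 at the transition state. At the transition state, N5-C3 is less advanced than O2-C9. Along the path O2-C9 changes before N5-C3. The path has a single stage. The blind forecast that the transition state would be early holds: this is an early transition state.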